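`C[O:4][C:6](=[O:9])/[C:5](O)=[CH:8]/N`

Notes to self on the methoxy shift. Bonds: C8-O4 forms, C6-O4 breaks. The rest is reshuffling of the carbon chain between them. The labelled reaction is `C[O:4][C:6](=[O:9])/[C:5](O)=[CH:8]/N>>C[O:4][CH:8](N)[C:5](O)=[C:6]=[O:9]`.

Reading the reactant `C[O:4][C:6](=[O:9])/[C:5](O)=[CH:8]/N`: O4 is the methoxy oxygen of the ester group, bonded to the carbonyl carbon C6. C6 carries the carbonyl oxygen O9 and is joined to C5, which bears the hydroxyl group. C5 is double-bonded to C8, and C8 carries the amino group and one hydrogen. In the product `C[O:4][CH:8](N)[C:5](O)=[C:6]=[O:9]` the methoxy group sits on C8, next to the amino group. C5-C8 drops to a single bond. C6-C5 rises to a double bond. C6 is left with two double bonds, one to C5 and one to O9, so the ester carbon has become the middle carbon of a cumulated unit ending in O9.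

Atoms that take part in the transfer: O4 leaves C6 and arrives at C8, and the link between these two carbons is C5. At the saddle point the reacting atoms O4, C6, C5 and C8 form a ring of four atoms. The hydroxyl group, the amino group and the methyl group on O4 keep their bonds throughout.

Questions to keep in mind. How high is the barrier for moving a methoxy group through such a ring? What does the product cost against the reactant? And how does the barrier move when the same structures are re-evaluated at other levels?

Convention for everything below: unless something else is named, an energy here is an electronic energy at B3LYP-D3(BJ)/def2-SVP in the gas phase, and a barrier is counted from the minimum at the reactant end of the path.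

Starting with the level that produced the geometries, the step has a 60.9 kcal/mol barrier in electronic energy above the minimum at the reactant end of the path at B3LYP-D3(BJ)/def2-SVP in the gas phase. The end point of the path comes with a reaction energy of 46.9 kcal/mol in electronic energy between the minima at the two ends of the path at B3LYP-D3(BJ)/def2-SVP in the gas phase.

Next, the same basis set with the dispersion term left off. The single points yield a 61.6 kcal/mol barrier in electronic energy above the minimum at the reactant end of the path at B3LYP/def2-SVP//B3LYP-D3(BJ)/def2-SVP in the gas phase. Against the starting level, going from B3LYP-D3(BJ)/def2-SVP to B3LYP/def2-SVP//B3LYP-D3(BJ)/def2-SVP, in electronic energy in the gas phase, moves the barrier, counted from the minimum at the reactant end of the path, by 0.6 kcal/mol, which counts as about the same. For the two minima this means a reaction energy of 47.6 kcal/mol in electronic energy between the minima at the two ends of the path at B3LYP/def2-SVP//B3LYP-D3(BJ)/def2-SVP in the gas phase.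

Now the two levels with the other basis set. One of them returns a 64.5 kcal/mol barrier in electronic energy above the minimum at the reactant end of the path at M06-2X/def2-TZVP//B3LYP-D3(BJ)/def2-SVP in the gas phase. As a shift, going from B3LYP-D3(BJ)/def2-SVP to M06-2X/def2-TZVP//B3LYP-D3(BJ)/def2-SVP, in electronic energy in the gas phase, raises the barrier, counted from the minimum at the reactant end of the path, by 3.5 kcal/mol. Its value for the product side is a reaction energy of 44.6 kcal/mol in electronic energy between the minima at the two ends of the path at M06-2X/def2-TZVP//B3LYP-D3(BJ)/def2-SVP in the gas phase.

The remaining level has a 61.0 kcal/mol barrier in electronic energy above the minimum at the reactant end of the path at ωB97M-V/def2-TZVP//B3LYP-D3(BJ)/def2-SVP in the gas phase. Along with it comes a reaction energy of 43.5 kcal/mol in electronic energy between the minima at the two ends of the path at ωB97M-V/def2-TZVP//B3LYP-D3(BJ)/def2-SVP in the gas phase. For the barrier comparison, going from B3LYP-D3(BJ)/def2-SVP to ωB97M-V/def2-TZVP//B3LYP-D3(BJ)/def2-SVP, in electronic energy in the gas phase, moves the barrier, counted from the minimum at the reactant end of the path, by 0.1 kcal/mol, which counts as about the same.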